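Which bonds change between which named atoms when acetic acid adds to this carbodiimide, and what margin goes with the barrier of a further step of the class?

The carbodiimide `FC(F)(F)[N:7]=[C:2]=[N:3]C(F)(F)F` has a trifluoromethyl group on each of its nitrogens, N7 and N3, and its central carbon C2 is bonded to these two nitrogens alone. Acetic acid `C[C:5](=[O:8])[OH:4]` has a methyl group on its carboxyl carbon C5, which bears the carbonyl oxygen O8 and the hydroxyl oxygen O4 with its hydrogen H4. The product as drawn is `C[C:5]([O:8]/[C:2]([NH:7]C(F)(F)F)=[N:3]\C(F)(F)F)=[O:4]`. As drawn, from left to right, this step is an addition of a carboxylic acid to a carbodiimide over a ring of six, giving the O-acylisourea.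

Two bonds form and one breaks. The oxygen that bonds to the carbodiimide is the carbonyl oxygen of the acid, and C2-O8 forms. H4 passes from O4 to N7: O4-H4 breaks and N7-H4 forms. Inside the carboxyl group the two oxygens exchange roles, as O8-C5 drops to a single bond and C5-O4 rises to a double bond. At the other end of the new link, N7-C2 drops to a single bond. In the product, C2 bears three heteroatoms, O8, N7 and N3, and N7 carries the former H4 beside its trifluoromethyl group. O4 is now the carbonyl oxygen of an acetyl group, and that acetyl group sits on O8.

Every barrier is taken from the separated molecules; barriers are told in electronic energy, at B3LYP-D3(BJ)/def2-SVP; nothing was optimised in a solvent model: the gas-phase geometries are kept, and the energy in such a model is computed on them as they are. In a conductor-like polarizable continuum model of acetonitrile this step's barrier is 2.1 kcal/mol; in the SMD (solvation model based on density) continuum model of acetonitrile it is 2.6 kcal/mol: a change of +0.5 kcal/mol. Among the steps counted for the class, 47 in all, eight of ten shifts lie from +0.6 kcal/mol to +1.2 kcal/mol, around a median of +0.9 kcal/mol; this step is one of the counted; it lies below that span. With a further step of the class in view, its barrier in the conductor-like model of acetonitrile plus 0.9 kcal/mol stands for the one in the SMD model of acetonitrile; the margin that goes with the estimate is 0.3 kcal/mol, the span's greatest distance from the median; no error of a continuum model is in that margin, only the spread of the shift. On the present step 2.1 kcal/mol plus 0.9 kcal/mol comes out at 3.0 kcal/mol, while the SMD model of acetonitrile gives 2.6 kcal/mol, and that leaves 0.4 kcal/mol, outside the margin; with nothing added the gap would be 0.5 kcal/mol.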